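What barrier, what lengths of the changing bonds and what position of the transition state belong to the step `[H]/[N:2]=[C:4](/C)N.[H]/N=[N:5]/[NH:6]C>>[H]/N=[N:5]/[NH:2][C:4](C)(N)[NH:6]C`?

The forecaster pictured one concerted four-center exchange in which the N6-N5 bond would add across the carbon-nitrogen double bond. The forecaster reasoned that N2 would be the nucleophilic end of the amidine. Its lone pair should be made more available by the amino group on C4, which would push electron density onto N2. The forecaster expected the central triazene nitrogen N5 to be the electrophilic end, and it reasoned that N5 could shed the N6 fragment and keep its double bond to the other nitrogen. N6 would then leave with its lone pair as N2 pushed into N5 and would arrive at C4, which should by then be the electron-poor carbon.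

Two effects should then decide the barrier. The forecaster reasoned that the four-membered ring would suffer from poor orbital alignment. It expected the polar push and pull to bring the barrier below that of a purely nonpolar four-center exchange, and it thought the amidine would support the charge separation. The forecaster inferred a figure for the barrier from these two effects. The forecaster assumed that bond making between the nitrogens in such a ring would not be far advanced, so N5-N2 should stay long. It expected N6-N5 to be stretched noticeably from a normal single bond. The forecaster concluded that a partly made N5-N2 bond and a partly cleaved N6-N5 bond would put the transition state near the middle of the path.

Now to the molecules themselves. Partner A is `[H]/[N:2]=[C:4](/C)N`, which bears N2 and C4, and partner B is `[H]/N=[N:5]/[NH:6]C`, which bears N5 and N6. In partner A, C4 carries a methyl group and an amino group besides its double bond to N2. In partner B, N5 stands between a terminal nitrogen, to which it is doubly bonded, and N6, which carries a methyl group. The product is `[H]/N=[N:5]/[NH:2][C:4](C)(N)[NH:6]C`. In this step N6-C4 forms, N5-N2 forms and N6-N5 breaks, while C4-N2 drops to a single bond. The reacting atoms form a ring of four atoms at the transition state.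

The optimised transition state has a single imaginary frequency of 477i cm-1, and of the stretching of the three forming and breaking bonds in the imaginary mode, N6-N5 makes up 81%. The bond under attack starts from an N6-N5 distance of 1.32 Å at the reactant end of the path and reaches an N6-N5 distance of 1.77 Å at the transition state. The forecast of 1.80 Å for N6-N5 came out 0.03 Å too long, which counts as a hit. The new nitrogen-nitrogen contact has an N5-N2 distance of 2.10 Å, against an N5-N2 distance of 1.33 Å at the product end of the path. The blind forecast of 2.00 Å for N5-N2 at the transition state came out 0.10 Å too short, which counts as a hit. The new carbon-nitrogen bond stands at an N6-C4 distance of 1.55 Å, with an N6-C4 distance of 1.47 Å at the product end of the path as its final value.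

Bond orders give the next measure of the structure. The charges are IAO charges and the bond orders are of Wiberg's kind, in the IAO basis, at B3LYP-D3(BJ)/def2-SVP. The calculation assigns a bond order of 0.81 for N6-C4 at the transition state, a bond order of 0.43 for N5-N2 and a bond order of 0.64 for N6-N5. The fourth bond of the ring has a bond order of 1.09 for C4-N2. Expressed as progress, N6-C4 has made 83% of its change in bond order, N5-N2 has made 34% of its change in bond order and N6-N5 has made 49% of its change in bond order. The three forming and breaking bonds have made 56% of their change in bond order on average. The blind forecast that the transition state would be central holds: the saddle point is central.

Turning to charge, partner B has given up 0.16 e of charge at the transition state, and partner A has taken up 0.16 e of charge at the transition state. On the atom N2 the calculation places a charge of -0.51 e on N2 at the reactant end of the path and then a charge of -0.62 e on N2 at the transition state. The atom C4 has a charge of 0.27 e on C4 at the reactant end of the path and then a charge of 0.34 e on C4 at the transition state. For the frontier orbitals, the gap from the HOMO of partner B to the LUMO of partner A at B3LYP-D3(BJ)/def2-SVP, 7.2 eV, is larger than the gap from the HOMO of partner A to the LUMO of partner B at B3LYP-D3(BJ)/def2-SVP, 6.5 eV.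

The energy of the step remains. What follows is electronic energy at ωB97M-V/def2-TZVP on geometries from B3LYP-D3(BJ)/def2-SVP in the gas phase wherever nothing else is named, with each barrier counted from the separated molecules. Reaching the transition state costs an electronic distortion energy of partner A of 48.8 kcal/mol at B3LYP-D3(BJ)/def2-SVP in the gas phase. Partner B contributes an electronic distortion energy of partner B of 40.0 kcal/mol at B3LYP-D3(BJ)/def2-SVP in the gas phase. Opposite these stands an electronic interaction energy of -24.7 kcal/mol between the two distorted partners at the transition state at B3LYP-D3(BJ)/def2-SVP in the gas phase. The calculation gives a barrier of 64.0 kcal/mol in electronic energy above the separated molecules at B3LYP-D3(BJ)/def2-SVP in the gas phase. The final figure is a barrier of 69.8 kcal/mol in electronic energy above the separated molecules at ωB97M-V/def2-TZVP//B3LYP-D3(BJ)/def2-SVP in the gas phase. The blind forecast of 38.0 kcal/mol for the barrier in electronic energy above the separated molecules at ωB97M-V/def2-TZVP//B3LYP-D3(BJ)/def2-SVP in the gas phase came out 31.8 kcal/mol too low.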